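`C[C:8]1(C)[O:5][CH:3]=[C:2]1c1cccc(Cl)c1`

The bond that has to break is O5-C8, and the whole task sits in the step on our board: `C[C:8]1(C)[O:5][CH:3]=[C:2]1c1cccc(Cl)c1>>C[C:8](C)=[C:2](c1cccc(Cl)c1)[CH:3]=[O:5]`. As drawn, from left to right, this step is a four-electron ring opening of a 2H-oxete.

Let us read the left-hand structure slowly, atom by atom. The four-membered ring runs from C8 to O5, from O5 to C3, from C3 to C2 and from C2 back to C8. C8 carries two methyl groups. C2 carries the aryl ring, a phenyl group with chlorine in the meta position, and C3 carries one hydrogen. The ring's double bond lies between C3 and C2, and O5 has single bonds to C3 and C8.

Now the right-hand structure. The ring is gone and the chain is open: O5 stays on C3 alone, as the oxygen of an aldehyde group, and C8 is joined to C2 by a double bond. The drawn order changes elsewhere in the ring too. O5-C3 rises to a double bond. C2-C8 rises to a double bond. C3-C2 drops to a single bond. C3 keeps its hydrogen, C2 keeps its aryl ring, and the two methyl groups stay on C8. The drawing joins no two atoms that were apart on the left.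

The drawing alone gives us neither the height of the path nor the place of its top, so we have to walk it, and we fix our terms for the walk. The level is B3LYP-D3(BJ)/def2-SVP in the gas phase, the energies are given in electronic energy and a barrier is counted from the minimum at the reactant end of the path, unless something else is named. The bond orders are of Wiberg's kind, in the IAO basis and the charges are IAO charges.

Our finger goes on O5-C8 in the ring. 6% of the way along the stretch of the path in which the bonds change, the electronic energy at B3LYP-D3(BJ)/def2-SVP in the gas phase lies 11.1 kcal/mol above the minimum at the reactant end of the path; O5-C8 measures 1.64 Å (bond order 0.80).

We stay with O5-C8, with its two atoms O5 and C8, and move the finger along. 49% of the way along that stretch, the energy lies at 23.4 kcal/mol; O5-C8 measures 2.00 Å (bond order 0.53).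

The point at 49% of that stretch is not the path's end: its energy stands 42.2 kcal/mol above the minimum at the product end of the path. The calculation gives a reaction energy of -18.8 kcal/mol in electronic energy between the minima at the two ends of the path at B3LYP-D3(BJ)/def2-SVP in the gas phase.

Where on the path does the transition state lie? The transition state comes at 61% of the stretch of the path in which the bonds change. Along the path the bonds change in one stage.

How far has the bond change come at the transition state? Judged by how far the bond change has come at the transition state, 59% (under 40% early, over 60% late), the transition state is central; the per cent of the stretch says where it lies on the way, which is another measure.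

At which point of the stretch is O5-C8 half changed? O5-C8 is half changed at 54% of the stretch of the path in which the bonds change.

And how high is the barrier of this ring opening? On the board we write a barrier of 24.3 kcal/mol in electronic energy above the minimum at the reactant end of the path at B3LYP-D3(BJ)/def2-SVP in the gas phase, and right beside it a barrier of 28.0 kcal/mol in electronic energy above the minimum at the reactant end of the path at ωB97M-V/def2-TZVP//B3LYP-D3(BJ)/def2-SVP in the gas phase.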